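Trust nothing that is not drawn. Start from the drawing: `C[C:6]#[N+:1][N-:3][C:8](c1ccccc1)=[CH2:7]>>C[C:6]1=[N:1][N:3]=[C:8](c2ccccc2)[CH2:7]1`. At the reactant end of the path, the chain runs from C6 through N1 and N3 to C8 and on to C7. C6 bears a methyl group and is joined to N1 by a triple bond. N1 carries the positive formal charge, N3 the negative one. C8 bears a phenyl group and is joined to the methylene end C7 by a double bond. C6 and C7 are the two ends of this chain, and on the left they share no bond. As drawn, from left to right, this step is a 1,5-electrocyclisation of an N-vinyl nitrile imine.

What does the right-hand side demand? The molecule there holds a ring of five atoms. C6-C7 forms and closes it. N3-C8 rises to a double bond. C8-C7 drops to a single bond. C6-N1 stands triple on the left and double on the right. Both formal charges are gone from the drawing. The phenyl group stays on C8, the methyl group on C6.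

That is bookkeeping and nothing else. How high is the path, where on it does the transition state stand, and how far has the bond change come there? A drawing carries no energy; those answers have to come from the calculation. The level is B3LYP-D3(BJ)/def2-SVP in the gas phase and the energies are given in electronic energy, unless something else is named; a barrier is counted from the minimum at the reactant end of the path. Bond orders are Wiberg bond orders in the IAO basis.

Begin with the one bond that has to form. How far apart do C6 and C7 stand at a point on the climb, and at what cost in energy? At 26% of the stretch of the path in which the bonds change the electronic energy at B3LYP-D3(BJ)/def2-SVP in the gas phase is 16.7 kcal/mol above the minimum at the reactant end of the path, with C6-C7 at 2.44 Å (bond order 0.30).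

A single point proves little. How high is the barrier itself? The climb comes out as a barrier of 16.7 kcal/mol in electronic energy above the minimum at the reactant end of the path at B3LYP-D3(BJ)/def2-SVP in the gas phase. Beside it stands a barrier of 13.8 kcal/mol in electronic energy above the minimum at the reactant end of the path at ωB97M-V/def2-TZVP//B3LYP-D3(BJ)/def2-SVP in the gas phase.

A height gives no position. Where does the transition state lie? The transition state lies at 28% of the stretch of the path in which the bonds change. How far has the bond change come at that transition state? Judged by how far the bond change has come at the transition state, 26% (under 40% early, over 60% late), the transition state is early; the per cent of the stretch says where it lies on the way, which is another measure.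

Now test C6-C7 on its own. At what point of the stretch is its change at the midpoint? C6-C7 reaches half of its change at 47% of the stretch of the path in which the bonds change.

Look at C6 and C7 once more, on the far side of the climb. How short is their bond there, and where does the energy stand? At 97% of the stretch of the path in which the bonds change the electronic energy at B3LYP-D3(BJ)/def2-SVP in the gas phase is 25.4 kcal/mol below the minimum at the reactant end of the path, with C6-C7 at 1.67 Å (bond order 0.95). The point at 97% of that stretch is not the path's end: its energy stands 16.5 kcal/mol above the minimum at the product end of the path. The calculation gives a -41.9 kcal/mol reaction energy in electronic energy between the minima at the two ends of the path at B3LYP-D3(BJ)/def2-SVP in the gas phase. B3LYP-D3(BJ)/def2-SVP puts this step's reaction energy too high: on the same geometries ωB97M-V/def2-TZVP gives -52.3 kcal/mol.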